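Bonds first: in `O=C1CC[N+:6](=[CH2:8])[N-:7]1.CN(C)C(=O)[CH:3]=[CH2:1]>>CN(C)C(=O)[C@@H:3]1[CH2:8][N:6]2CCC(=O)[N:7]2[CH2:1]1` I have to make C8-C3 and N7-C1. Two bonds form. C8-N6 drops to a single bond, and C3-C1 drops to a single bond. That is the whole job, and I fix it in my mind before I touch anything.

Now I change one thing. In the dimethylcarbamoyl member, C3 is bonded to a carbonyl carbon that carries the dimethylamino nitrogen. In the second member the alkene is `[CH2:1]=[CH:3]N(C)C(C)=O`, and C3 is bonded directly to the nitrogen of an acetyl(methyl)amino group. The other partner, `C=[N+]1CCC(=O)[N-]1`, stays as it is. The reaction now reads `O=C1CC[N+:6](=[CH2:8])[N-:7]1.CC(=O)N(C)[CH:3]=[CH2:1]>>CC(=O)N(C)[C@@H:3]1[CH2:8][N:6]2CCC(=O)[N:7]2[CH2:1]1`. The swapped group sits right on C3, an atom that takes on a new bond.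

I have three questions. What does this swap do to the barrier? What happens at C8-C3, the bond on the changed atom? And what happens at N7-C1, the bond at the other alkene carbon?

I settle the convention: energies are given in electronic energy at ωB97M-V/def2-TZVP//B3LYP-D3(BJ)/def2-SVP in the gas phase and a barrier is counted from the separated molecules, unless something else is named. The members are compared by their exo transition states, and the endo ones are left out. In the calculation, from the dimethylcarbamoyl member to the acetyl(methyl)amino member the barrier in electronic energy above the separated molecules at ωB97M-V/def2-TZVP//B3LYP-D3(BJ)/def2-SVP in the gas phase goes up by 5.7 kcal/mol, from 7.6 kcal/mol to 13.3 kcal/mol.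

Now the two transition states, one bond at a time. I start with C8-C3, the bond on the changed atom. In the optimised structures, C8-C3 at the transition state of the dimethylcarbamoyl member, 2.18 Å, is longer than that bond at the transition state of the acetyl(methyl)amino member, 2.11 Å. Then I move to N7-C1, where N7-C1 at the transition state of the acetyl(methyl)amino member, 2.15 Å, is shorter than that bond at the transition state of the dimethylcarbamoyl member, 2.20 Å.

Next I ask how far each bond has come. I need a measure for that, and here by bond order is meant the Wiberg bond order in the IAO basis, at B3LYP-D3(BJ)/def2-SVP. I go back to C8-C3: the share of its change in bond order that C8-C3 has made at the transition state of the dimethylcarbamoyl member, 39%, is smaller than that at the transition state of the acetyl(methyl)amino member, 45%. For N7-C1, the share of its change in bond order that N7-C1 has made at the transition state of the dimethylcarbamoyl member, 34%, and that at the transition state of the acetyl(methyl)amino member, 37%, are about the same.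

Where does each transition state sit on the path? I take the members in turn: the transition state of the dimethylcarbamoyl member is early, and the transition state of the acetyl(methyl)amino member is central.

Where does the step end? I look at the two products, and the reaction energy in electronic energy between the separate, relaxed molecules of the two sides at ωB97M-V/def2-TZVP//B3LYP-D3(BJ)/def2-SVP in the gas phase for the acetyl(methyl)amino member, -38.8 kcal/mol, is higher than that for the dimethylcarbamoyl member, -45.2 kcal/mol.

Does the C8-C3 distance at the transition state go along with the barrier here?

In this pair the lower barrier in electronic energy above the separated molecules at ωB97M-V/def2-TZVP//B3LYP-D3(BJ)/def2-SVP in the gas phase goes with the longer C8-C3 distance at the transition state.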